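`C/[N+:1]([O-:3])=[CH:8]/C1CC1.C/[CH:6]=[CH:7]\OC(F)(F)F`

Can you walk me through how these two molecules join into one ring?

Begin with the ring of five atoms in which the bonds change: O3, N1, C8, C6 and C7. The reaction as drawn is `C/[N+:1]([O-:3])=[CH:8]/C1CC1.C/[CH:6]=[CH:7]\OC(F)(F)F>>C[N:1]1[O:3][C@H:7](OC(F)(F)F)[C@H:6](C)[C@H:8]1C1CC1`. As drawn, from left to right, this step is a 1,3-dipolar cycloaddition of a nitrone to an alkene.

Take the left partner. N1 bears a methyl group, is bonded to O3 and shares a double bond with C8, and C8 bears the cyclopropyl group. In the other partner, C6 bears a methyl group, C7 bears the trifluoromethoxy group, and these two carbons share the double bond.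

Now read across to the right side of the arrow. C8-C6 forms and O3-C7 forms, so the chain O3, N1, C8 is closed by C6 and C7. C8-N1 drops to a single bond, and C6-C7 drops to a single bond. In the drawn product, N1 still holds its methyl group and stands between O3 and C8. C7 holds the trifluoromethoxy group and is bonded to O3 and C6. C6 still has its methyl group, and C8 still has the cyclopropyl group. At the transition state the shape is endo, with methyl as the reference group.

Three things stay open: where the transition state lies, how high the barrier is, and how far the two forming bonds have come there. Throughout, energies are given in electronic energy at B3LYP-D3(BJ)/def2-SVP in the gas phase and a barrier is counted from the complex of the two partners, unless something else is named. For the bonds, bond orders are Wiberg bond orders in the IAO basis.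

Let us follow the path from the reactant end. Where does the transition state lie? The transition state lies at 43% of the stretch of the path in which the bonds change.

How high is the barrier? The calculation gives a barrier of 19.5 kcal/mol above the complex of the two partners, in electronic energy at B3LYP-D3(BJ)/def2-SVP in the gas phase. Beside it stands a barrier of 22.5 kcal/mol above the complex of the two partners, in electronic energy at ωB97M-V/def2-TZVP//B3LYP-D3(BJ)/def2-SVP in the gas phase.

By bond order, how far have C8-C6 and O3-C7 come at the transition state? The two forming bonds have made 37% of their change in bond order at the transition state, on average: by that measure (under 40% early, over 60% late) it is early; where it lies on the way, in per cent of the stretch, is another measure. The path runs in one stage.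

Now look at C8-C6 and O3-C7 on the path: once 43% of the stretch of the path in which the bonds change lies behind, the electronic energy at B3LYP-D3(BJ)/def2-SVP in the gas phase has come to 19.5 kcal/mol above the complex of the two partners; C8-C6 measures 2.16 Å (bond order 0.40), O3-C7 measures 2.08 Å (0.35).

Then look at C8-C6 and O3-C7 again: once 76% of that stretch lies behind, the energy has come to 3.2 kcal/mol; C8-C6 measures 1.78 Å (bond order 0.82), O3-C7 measures 1.76 Å (0.73).

From the point at 76% of that stretch the energy has 29.5 kcal/mol yet to fall to the minimum at the product end of the path. The step comes out with a reaction energy of -26.3 kcal/mol between the minima at the two ends of the path, in electronic energy at B3LYP-D3(BJ)/def2-SVP in the gas phase.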